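Question: how does the reaction `C=C[C:4]#[N+:7][O-:8].c1coc([CH:3]=[O:9])n1>>C=C[C:4]1=[N:7][O:8][C@@H:3](c2ncco2)[O:9]1` run along its path, where does its transition state lie, and how high is its barrier?

The answer starts at the reactant end, with two molecules as drawn. One is `C=C[C:4]#[N+:7][O-:8]`: C4 carries a vinyl group and is triple-bonded to N7, N7 bears the formal positive charge, and O8, bonded to N7, bears the formal negative charge. The other is `[O:9]=[CH:3]c1ncco1`: C3 is an aldehyde carbon, double-bonded to O9 and carrying one hydrogen, and its remaining bond goes to a ring. That ring has five atoms, three carbons, one oxygen and one nitrogen, and the aldehyde group stands on the carbon between the two heteroatoms.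

As drawn, from left to right, this step is a 1,3-dipolar cycloaddition of a nitrile oxide to a carbonyl group.

Comparing the two sides of the drawing, two bonds form: C4-O9 and O8-C3. In the same step, O9-C3 drops to a single bond. C4-N7 is drawn triple on the left and double on the right, and N7-O8 is drawn single on both sides. Both formal charges are gone in `C=C[C:4]1=[N:7][O:8][C@@H:3](c2ncco2)[O:9]1`, where C4, N7, O8, C3 and O9 make up a ring. There, C3 has bonds to O8, O9, its hydrogen and a ring carbon, four single bonds in all. C4 has bonds to the vinyl carbon and O9, and a double bond to N7.

Two conventions apply from here on. Unless something else is named, an energy here is an electronic energy at B3LYP-D3(BJ)/def2-SVP in the gas phase, and a barrier is counted from the complex of the two partners. By bond order is meant the Wiberg bond order in the IAO basis, by charge the IAO charge. The path runs in one stage.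

Where along the stretch in which C4-O9 and O8-C3 change does the transition state lie? The transition state comes at 42% of the stretch of the path in which the bonds change, and judged by how far the bond changes have come, the transition state is early.

How high does that transition state stand above the complex? The calculation gives a 16.4 kcal/mol barrier in electronic energy above the complex of the two partners at B3LYP-D3(BJ)/def2-SVP in the gas phase. Beside it stands a 16.6 kcal/mol barrier in electronic energy above the complex of the two partners at ωB97M-V/def2-TZVP//B3LYP-D3(BJ)/def2-SVP in the gas phase.

The atoms to watch along the path are C4 and O9, and O8 and C3. What lengths and bond orders do C4-O9 and O8-C3 have in the middle of the stretch? 51% into the stretch of the path in which the bonds change, the electronic energy at B3LYP-D3(BJ)/def2-SVP in the gas phase stands at 14.9 kcal/mol above the complex of the two partners; C4-O9 is 1.80 Å long (bond order 0.49), O8-C3 is 2.08 Å long (0.38).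

Towards the close of the stretch, what lengths and bond orders do C4-O9 and O8-C3 have? 96% into that stretch the energy stands at -15.8 kcal/mol; C4-O9 is 1.39 Å long (bond order 0.98), O8-C3 is 1.59 Å long (0.82).

The point at 96% of that stretch is not the path's end: its energy stands 5.3 kcal/mol above the minimum at the product end of the path. The step shows a reaction energy of -21.1 kcal/mol in electronic energy between the minima at the two ends of the path at B3LYP-D3(BJ)/def2-SVP in the gas phase. On the same geometries the more reliable ωB97M-V/def2-TZVP gives this step a reaction energy of -32.4 kcal/mol.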